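Student: If somebody sees only the drawn structures of this ring fragmentation, how high a barrier and what kind of transition state can they forecast, and how does that stand against the calculation?

Let us begin with what the forecaster could see. It had the reactant `[O:5]=[C:8]1[CH2:9][NH:1][CH2:6][C@@H:4]1O`, the three products `[C-]#[O+]`, `C=N` and `C=CO`, and the list of bonds that change. It also had the level of theory and the medium. It saw no energy, no length and no bond order from the calculation.

The drawn structures already tell a good deal. The reactant is a ring of five atoms: C8, C9, N1, C6 and C4. C8 carries the carbonyl oxygen O5, and C4 carries a hydroxy group. With labels the step is `O[C@@H:4]1[C:8](=[O:5])[CH2:9][NH:1][CH2:6]1>>[O+:5]#[C-:8].[NH:1]=[CH2:9].O[CH:4]=[CH2:6]`. C4-C8 breaks, C9-C8 breaks, and C6-N1 breaks. C8 leaves with O5 as carbon monoxide, and C8-O5 rises to a triple bond. N1-C9 rises to a double bond in the imine. C4-C6 rises to a double bond in the enol. One ring becomes three molecules.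

Now the forecast. The forecaster reasoned that three sigma bonds would have to lengthen in a single cyclic reorganisation of electrons. It reasoned that the products should lie above the reactant in energy. The forecaster argued that the bond breaking would have to be paid for before the new pi bonds could give anything back, so it expected a late transition state with long partial bonds. For the barrier, the forecaster assumed that the cost of reaching the products would be joined by an intrinsic cost for breaking three bonds in one event. On the lengths, the forecaster thought that the hydroxy group on C4 would support C4 as its bond to C8 stretches, so it expected C4-C8 to be the more stretched bond. The forecaster held that C6-N1 would have no such help and should be stretched less.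

Next, the geometry from the calculation. The path starts with C4-C8 at 1.55 Å at the reactant end of the path, C6-N1 at 1.47 Å and C9-C8 at 1.53 Å. At the saddle point the calculation gives lengths of 2.12 Å for C4-C8 and 2.11 Å for C6-N1 and 2.07 Å for C9-C8 at the transition state. Counted from the starting lengths, C6-N1 has stretched more than C4-C8, so the guess that C4-C8 would be the more stretched bond at the saddle point does not hold. The reacting atoms there form the ring of five atoms that the drawing shows.

How far has each bond gone? A word on terms: by bond order is meant the Wiberg bond order in the IAO basis, by charge the IAO charge, at B3LYP-D3(BJ)/def2-SVP. The calculation finds that C4-C8 has made 62% of its change in bond order at the transition state, that C6-N1 has made 64% of its change in bond order, and that C9-C8 has made 60% of its change in bond order. By this count, at the transition state, C4-C8, C6-N1 and C9-C8 are about equally far along. The calculation also gives a synchronicity of 0.99 at the transition state. The bonds that stay in the fragments can be followed too: the saddle point shows a bond order of 1.44 for C4-C6 at the transition state, a bond order of 1.56 for N1-C9 and a bond order of 2.21 for C8-O5. As for the course of the path, along the path the bonds change in one stage.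

Now the energies, with the convention stated once: what follows is electronic energy at ωB97M-V/def2-TZVP on geometries from B3LYP-D3(BJ)/def2-SVP in the gas phase wherever nothing else is named, with each barrier counted from the minimum at the reactant end of the path. For the climb, the calculation gives a barrier of 75.0 kcal/mol in electronic energy above the minimum at the reactant end of the path at ωB97M-V/def2-TZVP//B3LYP-D3(BJ)/def2-SVP in the gas phase. For the whole step it gives a reaction energy of 33.9 kcal/mol in electronic energy between the minima at the two ends of the path at ωB97M-V/def2-TZVP//B3LYP-D3(BJ)/def2-SVP in the gas phase. The other functionals can be asked as well: the same saddle point gives a barrier in electronic energy above the minimum at the reactant end of the path in the gas phase of 68.8 kcal/mol at B3LYP-D3(BJ)/def2-SVP, 72.3 kcal/mol at M06-2X/def2-TZVP and 75.0 kcal/mol at ωB97M-V/def2-TZVP.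

That leaves the verdicts, guess by guess. On the height of the climb, the blind forecast of 70.0 kcal/mol for the barrier in electronic energy above the minimum at the reactant end of the path at ωB97M-V/def2-TZVP//B3LYP-D3(BJ)/def2-SVP in the gas phase came out 5.0 kcal/mol too low. On where the saddle point lies along the path, the blind forecast that the transition state would be late holds: the saddle point is late. On the carbon-carbon bond next to the hydroxy group, the blind forecast of 2.25 Å for C4-C8 at the transition state came out 0.13 Å too long, which counts as a hit. On the carbon-nitrogen bond, the forecast of 2.05 Å for C6-N1 came out 0.06 Å too short, which counts as a hit.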